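`COC(=O)C[N-:9]/[N+:8](C)=[N:1]/C.C[CH:4]=[CH2:2]>>COC(=O)C[N:9]1[N:8](C)[N:1](C)[CH2:2][C@@H:4]1C`

`COC(=O)[N-:9]/[N+:8](C)=[N:1]/C.C[CH:4]=[CH2:2]>>COC(=O)[N:9]1[N:8](C)[N:1](C)[CH2:2][C@@H:4]1C`

Read from left to right, both reactions drawn here are of one class: each is a 1,3-dipolar cycloaddition of an azimine to an alkene.

The single change is the group on N9. In the (methoxycarbonyl)methyl member, N9 carries a methylene, and that methylene carries the methyl ester; in the methoxycarbonyl member, the ester carbonyl carbon sits directly on N9. The rest of the azimine is the same in both: a chain of three nitrogens, N1, N8 and N9, with a methyl on N1 and a methyl on N8. As drawn, N8 holds the formal positive charge, N9 holds the formal negative charge, and N1-N8 is a double bond. The partner in both is propene: C2 is its terminal methylene carbon, C4 is the carbon bearing the methyl, and C2-C4 is the double bond. The bond changes are the same for the two members. N1-C2 forms and N9-C4 forms, joining the ends of the nitrogen chain to the two alkene carbons. N1-N8 drops to a single bond, C2-C4 drops to a single bond, and no bond breaks as drawn. The changed group therefore sits on an atom that gains a bond. Each product is a neutral saturated ring of five atoms, three nitrogens in a row and two carbons. C4 keeps its methyl and is a drawn stereocentre.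

The level B3LYP-D3(BJ)/def2-SVP and the gas phase apply to every barrier here; each structure is optimised at B3LYP-D3(BJ)/def2-SVP, and the harmonic frequencies are computed on it at the same level; for either member a barrier is the height above the separated molecules; two barriers that lie 1.0 kcal/mol or less apart count as too close to call; the free energies are for 298.15 K, each molecule taken as an ideal gas at 1 atm; two freely moving molecules have become one body at the saddle point, which trades translation and rotation for vibration, and the free energy counts this trade where the electronic energy does not. In electronic energy, the (methoxycarbonyl)methyl member has a barrier of 19.5 kcal/mol and the methoxycarbonyl member one of 4.2 kcal/mol; between the two lies a gap of 15.3 kcal/mol, the methoxycarbonyl member being the lower. The barriers in free energy are 33.6 kcal/mol for the (methoxycarbonyl)methyl member and 19.1 kcal/mol for the methoxycarbonyl member; the methoxycarbonyl member's is the lower by 14.5 kcal/mol. From electronic energy to free energy the (methoxycarbonyl)methyl member's barrier moves by +14.1 kcal/mol and the methoxycarbonyl member's by +14.9 kcal/mol; the methoxycarbonyl member's barrier less the (methoxycarbonyl)methyl member's makes a gap of -15.3 kcal/mol before the change and of -14.5 kcal/mol after, a move of 0.8 kcal/mol. Across 192 counted pairs of 165 reactions in this class, barriers move by 15.6 kcal/mol in the median, gaps by 0.5 kcal/mol, each taken without its sign; in eight of ten pairs the gap moves by 0.9 kcal/mol at most; of the 120 pairs whose gap is called in electronic energy, the order in free energy is the same in 101, the reverse in none and too close to call in 19; this pair is among those counted. For a further pair of this class, what the gap is in electronic energy serves as the estimate in free energy, and eight of ten stay within 0.9 kcal/mol of that; a barrier by itself moves by 15.6 kcal/mol in the median, at least twice as far as a gap (0.5 kcal/mol); what is counted is what the change of the kind of energy does to a pair's gap, not the error of the harmonic treatment. This pair's own move of the gap, 0.8 kcal/mol, lies within the 0.9 kcal/mol that covers eight cases of ten; the pair's order holds: the methoxycarbonyl member has the lower barrier in electronic energy and in free energy.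

How often such an estimate holds was counted on some computed cases of the class; for further cases it may hold less often.

On the same geometries the more reliable ωB97M-V/def2-TZVP gives electronic barriers of 25.4 kcal/mol for the (methoxycarbonyl)methyl member and 11.2 kcal/mol for the methoxycarbonyl member.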